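The bonds to be made and broken stand in the step `N#CCC[N:2]1[C:3](=O)[N:8](CCC#N)[C:7]1=O>>N#CCC[N:2]=[C:3]=O.N#CCC[N:8]=[C:7]=O`: N2-C7 and C3-N8 break, and no new pair of atoms is joined. The reactant `N#CCC[N:2]1[C:3](=O)[N:8](CCC#N)[C:7]1=O` is a four-membered ring with two carbonyl groups and a cyanoethyl chain on each ring nitrogen. Each product keeps one carbon-nitrogen link of that ring: N2-C3 rises to a double bond in `N#CCC[N:2]=[C:3]=O`, and N8-C7 rises to a double bond in `N#CCC[N:8]=[C:7]=O`. The step drawn here, read from left to right, is an uncatalysed gas-phase cycloreversion of an isocyanate dimer (a 1,3-diazetidine-2,4-dione).

The saddle point and the minima on both sides were optimised at B3LYP-D3(BJ)/def2-SVP, and each of the other levels is a single point on those geometries. How high is the barrier to breaking N2-C7 and C3-N8 at the level of the geometry? What do four single points give for this one saddle point, and how far does each stand from the first value?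

What follows is electronic energy at B3LYP-D3(BJ)/def2-SVP in the gas phase wherever nothing else is named, with each barrier counted from the reactant at its lowest located minimum. On that footing, the calculation finds a barrier in electronic energy above the reactant at its lowest located minimum at B3LYP-D3(BJ)/def2-SVP in the gas phase that comes to 35.3 kcal/mol. The first single point gives a barrier in electronic energy above the reactant at its lowest located minimum at M06-2X/6-311+G(d,p)//B3LYP-D3(BJ)/def2-SVP in the gas phase that comes to 35.6 kcal/mol. With a change of basis set, the second single point returns a barrier in electronic energy above the reactant at its lowest located minimum at M06-2X/def2-TZVP//B3LYP-D3(BJ)/def2-SVP in the gas phase that comes to 35.4 kcal/mol. The third single point yields a barrier in electronic energy above the reactant at its lowest located minimum at PBE0-D3(BJ)/def2-SVP//B3LYP-D3(BJ)/def2-SVP in the gas phase that comes to 41.4 kcal/mol. The fourth yields a barrier in electronic energy above the reactant at its lowest located minimum at ωB97X-D/def2-SVP//B3LYP-D3(BJ)/def2-SVP in the gas phase that comes to 43.0 kcal/mol.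

Now the energy between the ring and its two products. The level of the geometry gives a 17.8 kcal/mol reaction energy in electronic energy between the separate, relaxed molecules of the two sides at B3LYP-D3(BJ)/def2-SVP in the gas phase. The first single point gives a 16.4 kcal/mol reaction energy in electronic energy between the separate, relaxed molecules of the two sides at M06-2X/6-311+G(d,p)//B3LYP-D3(BJ)/def2-SVP in the gas phase. The second returns a 14.5 kcal/mol reaction energy in electronic energy between the separate, relaxed molecules of the two sides at M06-2X/def2-TZVP//B3LYP-D3(BJ)/def2-SVP in the gas phase. The third yields a 26.2 kcal/mol reaction energy in electronic energy between the separate, relaxed molecules of the two sides at PBE0-D3(BJ)/def2-SVP//B3LYP-D3(BJ)/def2-SVP in the gas phase. The fourth yields a 24.0 kcal/mol reaction energy in electronic energy between the separate, relaxed molecules of the two sides at ωB97X-D/def2-SVP//B3LYP-D3(BJ)/def2-SVP in the gas phase.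

What separates each barrier from the value at the level of the geometry? Taking the single points in the same order, set against B3LYP-D3(BJ)/def2-SVP, M06-2X/6-311+G(d,p)//B3LYP-D3(BJ)/def2-SVP moves the barrier, counted from the reactant at its lowest located minimum, by 0.3 kcal/mol, which counts as about the same, both in electronic energy in the gas phase. For the second single point, set against B3LYP-D3(BJ)/def2-SVP, M06-2X/def2-TZVP//B3LYP-D3(BJ)/def2-SVP moves the barrier, counted from the reactant at its lowest located minimum, by 0.1 kcal/mol, which counts as about the same, both in electronic energy in the gas phase. For the third, set against B3LYP-D3(BJ)/def2-SVP, PBE0-D3(BJ)/def2-SVP//B3LYP-D3(BJ)/def2-SVP raises the barrier, counted from the reactant at its lowest located minimum, by 6.1 kcal/mol, both in electronic energy in the gas phase. For the fourth, set against B3LYP-D3(BJ)/def2-SVP, ωB97X-D/def2-SVP//B3LYP-D3(BJ)/def2-SVP raises the barrier, counted from the reactant at its lowest located minimum, by 7.7 kcal/mol, both in electronic energy in the gas phase.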